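We begin with the groups as drawn, and we take the propyl member, `CCC/[C:9](=[CH:7]/[O:1][C:5](C)=O)[C:8](C)=[O:4]`, as our starting picture. C5 is the carbonyl carbon of an acetyl group, and it sits on O1. O1 sits on C7, which carries one hydrogen and a double bond to C9. C9 is joined to C8, and C8 carries a methyl group and the ketone oxygen O4.

The step as drawn is `CCC/[C:9](=[CH:7]/[O:1][C:5](C)=O)[C:8](C)=[O:4]>>CCC/[C:9]([CH:7]=[O:1])=[C:8](\C)[O:4][C:5](C)=O`. O4-C5 forms and O1-C5 breaks, with the acetyl group passing from one oxygen to the other. In the same step C8-C9 rises to a double bond and C7-O1 rises to a double bond, while O4-C8 and C9-C7 each drop to a single bond.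

The partner reaction is `C[C:5](=O)[O:1]/[CH:7]=[C:9](/CC#N)[C:8](C)=[O:4]>>C[C:5](=O)[O:4]/[C:8](C)=[C:9](/CC#N)[CH:7]=[O:1]`. The one change is the group on C9: propyl in our starting picture, cyanomethyl here. C9 is an end of neither O4-C5 nor O1-C5. O1 sits on C7, O4 sits on C8, and C9 is bonded to both C7 and C8.

So we have three questions on the board. What does this swap on C9 do to the barrier? What does it do at the saddle point, at the two bonds to C5? And what does it do to the end of the step?

What follows is electronic energy at ωB97M-V/def2-TZVP on geometries from B3LYP-D3(BJ)/def2-SVP in the gas phase wherever nothing else is named, with each barrier counted from the reactant at its lowest located minimum. In the calculation, going from the cyanomethyl member to the propyl member lowers the barrier in electronic energy above the reactant at its lowest located minimum at ωB97M-V/def2-TZVP//B3LYP-D3(BJ)/def2-SVP in the gas phase by 1.2 kcal/mol, from 20.0 kcal/mol to 18.8 kcal/mol.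

Now we put the two saddle points side by side. Bond orders are Wiberg bond orders in the IAO basis and charges are IAO charges, at B3LYP-D3(BJ)/def2-SVP. Where along the path does each one stand? Here the transition state is central in both members.

We take O4-C5, the new bond, and then O1-C5, the old one, and we ask how far each has changed in each member and what charges O4, O1 and C5 carry. The optimised structures tell us that the two members are about the same in the share of its change in bond order that O4-C5 has made, the share of its change in bond order that O1-C5 has made, the charge on O4, the charge on O1 and the charge on C5, all at the transition state.

For the end of the step, the calculation tells us that the reaction energy in electronic energy between the separate, relaxed molecules of the two sides at ωB97M-V/def2-TZVP//B3LYP-D3(BJ)/def2-SVP in the gas phase for the cyanomethyl member, 3.8 kcal/mol, and that for the propyl member, 3.6 kcal/mol, are about the same.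

We close on the barrier once again, now with the energies from the calculation behind the geometries: the barrier in electronic energy above the reactant at its lowest located minimum at B3LYP-D3(BJ)/def2-SVP in the gas phase for the propyl member, 16.7 kcal/mol, is lower than that for the cyanomethyl member, 18.0 kcal/mol.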